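In `Fc1ccc([B:3](c2ccc(F)cc2)[CH2:2][C:6]#[N:5])cc1>>Fc1ccc([B:3](c2ccc(F)cc2)[N:5]=[C:6]=[CH2:2])cc1`, the bond B3-N5 forms and the bond B3-C2 breaks. The step drawn here, read from left to right, is a 1,3 shift of boron from carbon to nitrogen in alpha-boryl nitriles. Boron starts on C2, the methylene carbon. C2 carries C6, the carbon of the cyano group, and the nitrogen of that group is N5. In the product boron is bonded to N5, and the chain of C2, C6 and N5 is drawn with two adjacent double bonds. C2-C6 rises to a double bond. C6-N5 is drawn triple in the reactant and double in the product. Both fluorophenyl groups stay on boron, and the bonds that change lie outside them.

Where do the structures come from? The saddle point and the minima on both sides were optimised at B3LYP-D3(BJ)/def2-SVP in the gas phase. Each of the other three levels is a single point on those structures: the atoms stay where that optimisation left them, and only the energy is evaluated anew. Two questions are open. What does each of these levels do to the barrier of this step? And what energy does each assign between the reactant and the product? Energies are given in electronic energy at B3LYP-D3(BJ)/def2-SVP in the gas phase and a barrier is counted from the reactant at its lowest located minimum, unless something else is named.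

Take the barrier, and the shifts before the values. The first single point is M06-2X/6-311+G(d,p). In electronic energy in the gas phase, the change from B3LYP-D3(BJ)/def2-SVP to M06-2X/6-311+G(d,p)//B3LYP-D3(BJ)/def2-SVP lowers the barrier, counted from the reactant at its lowest located minimum, by 2.4 kcal/mol. The second is ωB97M-V/def2-TZVP. In electronic energy in the gas phase, the change from B3LYP-D3(BJ)/def2-SVP to ωB97M-V/def2-TZVP//B3LYP-D3(BJ)/def2-SVP lowers the barrier, counted from the reactant at its lowest located minimum, by 1.3 kcal/mol. The third is ωB97X-D/6-311+G(d,p). In electronic energy in the gas phase, the change from B3LYP-D3(BJ)/def2-SVP to ωB97X-D/6-311+G(d,p)//B3LYP-D3(BJ)/def2-SVP moves the barrier, counted from the reactant at its lowest located minimum, by 0.9 kcal/mol: the two values count as about the same.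

What, then, is the barrier itself at each level? For the passage from the reactant to the saddle point, the calculation assigns a barrier that comes to 29.4 kcal/mol above the reactant at its lowest located minimum, in electronic energy at B3LYP-D3(BJ)/def2-SVP in the gas phase. The first single point yields a barrier that comes to 27.0 kcal/mol above the reactant at its lowest located minimum, in electronic energy at M06-2X/6-311+G(d,p)//B3LYP-D3(BJ)/def2-SVP in the gas phase. The second yields a barrier that comes to 28.1 kcal/mol above the reactant at its lowest located minimum, in electronic energy at ωB97M-V/def2-TZVP//B3LYP-D3(BJ)/def2-SVP in the gas phase. The third yields a barrier that comes to 30.3 kcal/mol above the reactant at its lowest located minimum, in electronic energy at ωB97X-D/6-311+G(d,p)//B3LYP-D3(BJ)/def2-SVP in the gas phase.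

The product end of the path remains. With B3-N5 formed and B3-C2 broken, what energy separates the two minima? The optimised pair carries a reaction energy that comes to -7.0 kcal/mol between the reactant and the product, each at its lowest located minimum, in electronic energy at B3LYP-D3(BJ)/def2-SVP in the gas phase. In the same order of levels, the first single point gives a reaction energy that comes to -1.0 kcal/mol between the reactant and the product, each at its lowest located minimum, in electronic energy at M06-2X/6-311+G(d,p)//B3LYP-D3(BJ)/def2-SVP in the gas phase. The second gives a reaction energy that comes to -0.2 kcal/mol between the reactant and the product, each at its lowest located minimum, in electronic energy at ωB97M-V/def2-TZVP//B3LYP-D3(BJ)/def2-SVP in the gas phase. The third gives a reaction energy that comes to 0.1 kcal/mol between the reactant and the product, each at its lowest located minimum, in electronic energy at ωB97X-D/6-311+G(d,p)//B3LYP-D3(BJ)/def2-SVP in the gas phase.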